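`C=C/[CH:1]=[N+:5](/C)[O-:4].C1COC([C:3]#[N:2])O1>>C=C[C@@H:1]1[N:5](C)[O:4][C:3](C2OCCO2)=[N:2]1`

`C/[CH:1]=[N+:5](/C)[O-:4].C1COC([C:3]#[N:2])O1>>C[C@H:1]1[N:5](C)[O:4][C:3](C2OCCO2)=[N:2]1`

The two reactions drawn here belong to one class: read from left to right, each is a 1,3-dipolar cycloaddition of a nitrone to a cyano group.

The single change between the two structures is the group on C1: the vinyl member carries a vinyl group there, the methyl member a methyl group. Everything else is drawn alike, except for the products' handedness at C1, which is arbitrary, as each reaction gives both enantiomers. In each member the nitrone has a double bond between C1 and N5, a formal positive charge on N5, a formal negative charge on O4, and a methyl group on N5; C1 also bears one hydrogen. The partner in both reactions is one molecule: a dioxolane, a ring of three carbon and two oxygen atoms, whose carbon between the two oxygens bears the cyano group, with C3 triple-bonded to N2. Two bonds form in both reactions: C1-N2 and O4-C3. C1-N5 drops to a single bond, and N2-C3 is a double bond in the product; no pair of bonded atoms comes apart. The changed group sits directly on C1, an atom that gains a bond. The double bond of the vinyl group lies outside the five reacting atoms and is drawn unchanged in the product. Each product is a neutral five-membered ring running through C1, N5, O4, C3 and N2, with the dioxolane ring on C3.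

A barrier means, for both members, the height above the separated molecules; a gap is called only where it is larger than 1.0 kcal/mol; the barriers are given at B3LYP-D3(BJ)/def2-SVP, in the gas phase, all of them; both kinds of energy rest on the geometries computed at B3LYP-D3(BJ)/def2-SVP, and the harmonic frequencies are computed there too; the zero-point-corrected energy is the electronic energy plus the zero-point energy of the harmonic vibrations.

In electronic energy, the vinyl member has a barrier of 9.8 kcal/mol and the methyl member one of 6.4 kcal/mol: the two lie 3.4 kcal/mol apart, and the methyl member has the lower barrier.

In the zero-point-corrected energy one finds a barrier of 11.1 kcal/mol for the vinyl member and of 8.1 kcal/mol for the methyl member; the methyl member's is the lower by 3.0 kcal/mol.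

Between electronic energy and the zero-point-corrected energy the two barriers move by +1.3 kcal/mol (the vinyl member) and +1.7 kcal/mol (the methyl member): the gap (the methyl member's barrier less the vinyl member's) goes from -3.4 kcal/mol to -3.0 kcal/mol and so moves by 0.4 kcal/mol.

Over 36 counted pairs, made of 31 reactions of this class, the median size of a barrier's move is 1.5 kcal/mol, that of a gap's move 0.2 kcal/mol; 0.3 kcal/mol or less is the move of eight gaps in ten; among the 26 pairs with a called gap in electronic energy the order is the same in the zero-point-corrected energy for 25, the other way round for none and too close to call for 1; this pair is one of those counted.

With a further pair of the class in view, the gap in the zero-point-corrected energy is estimated as the gap in electronic energy, plus or minus 0.3 kcal/mol in eight cases of ten; against a gap's 0.2 kcal/mol, a barrier's own median move is 1.5 kcal/mol: twice as much or more; the 0.3 kcal/mol comes from the spread of the gaps' moves and says nothing of the error of the harmonic treatment.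

For this pair the gap's move is 0.4 kcal/mol: beyond the 0.3 kcal/mol that covers eight cases of ten; the pair's order holds: the methyl member has the lower barrier in electronic energy and in the zero-point-corrected energy.

How often such an estimate holds was counted on some computed cases of the class; for further cases it may hold less often.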